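Take the forecaster's seat for a moment. You can see the structures, you are told which bonds change and at what level and in what medium the step is treated, and you see not one number of the calculation. Here is the step as drawn: `COC(=O)Oc1ccc(-[c:6]2[n:9][n:7][n:2](C)[n:4]2)cc1>>COC(=O)Oc1ccc([C:6]#[N+:4][N-:2]C)cc1.[N:9]#[N:7]`. The step drawn here, read from left to right, is a loss of dinitrogen from a 2,5-disubstituted tetrazole to a nitrile imine.

What can you read off the drawing? The ring of the reactant has five members, one carbon and four nitrogens. Walk around it and you meet C6, N9, N7, N2 and N4 in that order. The aryl group stands on C6 and the methyl group on N2. The aryl group carries a methyl carbonate at its para position. Two ring bonds break, C6-N9 and N2-N7. N7 and N9 leave as dinitrogen, while C6, N4 and N2 remain on the aryl group, with the methyl group on the end nitrogen, N2.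

What would somebody make of this with nothing else to go on? The forecaster reasoned that both bonds would break at once in a single cyclic transition state. It thought the stabilization of the tetrazole ring would have to be paid for on the way up. It expected the aryl group on C6 to delocalize the positive character building up at C6 and N4. That help should lower the barrier. With cost and help in mind the forecaster guessed a figure for the barrier.

And the lengths? The forecaster argued, mistakenly, that the two breaking bonds would start at quite different lengths; in an aromatic tetrazole ring they are of similar length. It reasoned that the aryl group would stabilize charge at C6 better than charge at N2. C6-N9 should therefore stretch further than N2-N7 at the transition state. The forecaster pictured a ring partly opened and a dinitrogen fragment still interacting with the rest. It concluded that the transition state would sit in the middle of the path.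

Now the calculation. Barriers are counted from the reactant at its lowest located minimum; unless something else is named they are given in free energy (harmonic, 1 atm), in the gas phase, at ωB97M-V/def2-TZVP//B3LYP-D3(BJ)/def2-SVP. What does the whole step cost? The overall step comes with a reaction energy of 12.0 kcal/mol in free energy (harmonic, 1 atm) between the separate, relaxed molecules of the two sides at ωB97M-V/def2-TZVP//B3LYP-D3(BJ)/def2-SVP in the gas phase. And how high is the climb on the way there? The calculation arrives at a 47.3 kcal/mol barrier in free energy (harmonic, 1 atm) above the reactant at its lowest located minimum at ωB97M-V/def2-TZVP//B3LYP-D3(BJ)/def2-SVP in the gas phase. The blind forecast of 37.0 kcal/mol for the barrier in free energy (harmonic, 1 atm) above the reactant at its lowest located minimum at ωB97M-V/def2-TZVP//B3LYP-D3(BJ)/def2-SVP in the gas phase was 10.3 kcal/mol too low.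

Next, the saddle point itself. The optimised structure has a single imaginary frequency of 409i cm-1. C6-N9 makes up 78% of the stretching of the two breaking bonds in the imaginary mode, and N2-N7 makes up 22% of the stretching of the two breaking bonds in the imaginary mode.

What about C6-N9? The path takes this bond from C6-N9 at 1.36 Å at the reactant end of the path to C6-N9 at 1.83 Å at the transition state. The forecast of 2.15 Å for C6-N9 was 0.32 Å too long.

And N2-N7? The computed path opens with N2-N7 at 1.33 Å at the reactant end of the path and arrives at N2-N7 at 2.14 Å at the transition state. The forecast of 1.95 Å for N2-N7 was 0.19 Å too short.

One question remains: where does the saddle point stand on the path? The charges are IAO charges and the bond orders are of Wiberg's kind, in the IAO basis, at B3LYP-D3(BJ)/def2-SVP. The two breaking bonds show a bond order of 0.50 for C6-N9 at the transition state and a bond order of 0.34 for N2-N7. Beside them stand a bond order of 1.86 for C6-N4 and a bond order of 2.52 for N7-N9. How far have the breaking bonds come? C6-N9 has covered 63% of the way to its product bond order, and N2-N7 has covered 75% of the way to its product bond order. The two breaking bonds have made 69% of their change in bond order on average. The path runs in one stage. The blind forecast that the transition state would be central does not hold: the saddle point is late.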